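The tert-butyl member is drawn as `CC(C)(C)[N+:8]([B-:4](Cl)(Cl)[CH2:3][CH:6]=[CH2:7])=[CH2:5]>>CC(C)(C)[N:8]([B:4](Cl)Cl)[CH2:5][CH2:7][CH:6]=[CH2:3]`, and the isobutyl member as `CC(C)C[N+:8]([B-:4](Cl)(Cl)[CH2:3][CH:6]=[CH2:7])=[CH2:5]>>CC(C)C[N:8]([B:4](Cl)Cl)[CH2:5][CH2:7][CH:6]=[CH2:3]`.

Read from left to right, both reactions drawn here are of one class: each is a transfer of the allyl group from boron to the imine carbon within the adduct of an allylborane with an imine, over a ring of six, giving an aminoborane.

What stays the same in both reactions is the reacting core. Each reactant is an overall neutral adduct drawn with two formal charges. B4 carries the negative charge and bears two chlorine atoms and the allyl group, which is attached through C3 and continues through C6 to C7. N8, bonded to B4, carries the positive charge and is doubly bonded to the methylene carbon C5. In both members the bond C7-C5 forms and the bond C3-B4 breaks. In the same step C6-C3 rises to a double bond, while C7-C6 and N8-C5 each drop to a single bond. The one group that is changed stands on N8: in the tert-butyl member it is attached through its quaternary carbon, in the isobutyl member through a methylene carbon. N8 is itself one of the reacting atoms, bonded directly to B4 and C5, and it keeps its three neighbours from reactant to product. The products are neutral aminoboranes: N8 bears the alkyl group, B4 with its two chlorine atoms, and a chain running C5, C7, C6, C3 that ends in the C6-C3 double bond.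

Both kinds of energy are computed on one set of geometries, optimised at B3LYP-D3(BJ)/def2-SVP, with the harmonic frequencies from there; no lower barrier is named where the two lie within 1.0 kcal/mol; all barriers here come from one level, B3LYP-D3(BJ)/def2-SVP, in the gas phase; both members' barriers are counted from the reactant at its lowest located minimum; the free energies are for 298.15 K, each molecule taken as an ideal gas at 1 atm. Each member's transition state is a boat; the chair paths are not compared here.

In electronic energy the calculation gives 16.1 kcal/mol for the tert-butyl member and 14.3 kcal/mol for the isobutyl member: the two lie 1.8 kcal/mol apart, and the isobutyl member has the lower barrier.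

The tert-butyl member comes to a barrier of 17.4 kcal/mol in free energy, the isobutyl member to one of 14.7 kcal/mol; the gap is 2.7 kcal/mol, and the lower barrier is the isobutyl member's.

The tert-butyl member's barrier moves by +1.3 kcal/mol from electronic energy to free energy, the isobutyl member's by +0.4 kcal/mol; the gap between the two, counted as the isobutyl member's barrier less the tert-butyl member's, changes from -1.8 kcal/mol to -2.7 kcal/mol, by 0.9 kcal/mol.

Across 101 counted pairs of 97 reactions in this class, a gap moves by 0.3 kcal/mol in the median where a barrier moves by 1.6 kcal/mol (sizes alone), and by 0.7 kcal/mol or less in eight pairs of ten; counted over the 71 pairs whose gap is called in electronic energy: the same order in free energy in 64, the other order in none, too close to call in 7; this pair is one of those counted.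

With a further pair of the class in view, the gap in free energy is estimated as the gap in electronic energy, plus or minus 0.7 kcal/mol in eight cases of ten; a barrier by itself moves by 1.6 kcal/mol in the median, at least twice as far as a gap (0.3 kcal/mol); the 0.7 kcal/mol comes from the spread of the gaps' moves and says nothing of the error of the harmonic treatment.

This pair's gap moves by 0.9 kcal/mol, beyond the allowance of 0.7 kcal/mol; and the order stands: the lower barrier is the isobutyl member's in electronic energy and in free energy.

How often such an estimate holds was counted on some computed cases of the class; for further cases it may hold less often.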